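`CC[C:8]([CH:7]=[CH2:6])=[CH2:3].O=C[C:1](Cl)=[CH2:9]>>CC[C:8]1=[CH:7][CH2:6][C@@:1](Cl)(C=O)[CH2:9][CH2:3]1`

`Cl[C:8]([CH:7]=[CH2:6])=[CH2:3].O=C[C:1](Cl)=[CH2:9]>>O=C[C@@:1]1(Cl)[CH2:6][CH:7]=[C:8](Cl)[CH2:3][CH2:9]1`

Read from left to right, both reactions drawn here are of one class: each is a Diels-Alder reaction.

In both reactions the dienophile is one and the same molecule: an aldehyde whose carbon C1, bonded to the formyl group, also bears a chlorine atom and is doubly bonded to the methylene end C9. Both dienes share a chain of four carbons, C3, C8, C7 and C6, with a double bond at each end and the single bond C7-C8 between them. Two new bonds form in each reaction, C6-C1 and C3-C9, and no bond breaks. The drawn double bonds C6-C7, C8-C3 and C1-C9 each drop to a single bond, while C7-C8 rises to a double bond. One group is changed, the substituent on C8: the ethyl member has an ethyl group there, the chloro member a chlorine atom. C8 is an inner carbon of the diene and forms neither new bond, but it is directly bonded to C3, which forms C3-C9. Each product is a ring of six carbons, in the order C1, C6, C7, C8, C3, C9, with a double bond at C7-C8. C1 bears chlorine and the formyl group in both products. C8 bears the ethyl group in the product of the ethyl member and a second chlorine atom in that of the chloro member.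

All barriers here are electronic energies in the gas phase; two barriers that lie 1.0 kcal/mol or less apart count as too close to call; both members' barriers are counted from the separated molecules; each structure is the one optimised at B3LYP-D3(BJ)/def2-SVP, whatever the level of its energy. Each member's transition state is the exo one; the endo paths are not compared here.

At B3LYP-D3(BJ)/def2-SVP the barrier is 7.0 kcal/mol for the ethyl member and 8.4 kcal/mol for the chloro member; the ethyl member's is the lower by 1.4 kcal/mol.

At B3LYP-D3(BJ)/def2-TZVP one finds a barrier of 10.7 kcal/mol for the ethyl member and of 11.5 kcal/mol for the chloro member: the two lie 0.8 kcal/mol apart, too close to call.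

Set against B3LYP-D3(BJ)/def2-SVP, B3LYP-D3(BJ)/def2-TZVP moves the ethyl member's barrier by +3.7 kcal/mol and the chloro member's by +3.1 kcal/mol; the gap, the chloro member's barrier less the ethyl member's, goes from +1.4 kcal/mol to +0.8 kcal/mol: a move of 0.6 kcal/mol.

Among 3,505 counted pairs that 3,749 reactions of the class form, a single barrier moves by a median of 4.1 kcal/mol, the gap of a pair by a median of 0.3 kcal/mol, signs left aside; eight of ten gaps keep within 0.7 kcal/mol; among the 2,051 pairs with a called gap at B3LYP-D3(BJ)/def2-SVP the order is the same at B3LYP-D3(BJ)/def2-TZVP for 1,809, the other way round for 2 and too close to call for 240; this pair is one of those counted.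

Should a further pair of this class come up, the gap at B3LYP-D3(BJ)/def2-TZVP is estimated as the gap at B3LYP-D3(BJ)/def2-SVP, plus or minus 0.7 kcal/mol in eight cases of ten; the barriers themselves move at least twice as far: 4.1 kcal/mol in the median against 0.3 kcal/mol; these numbers leave aside how near either level comes to the truth.

For this pair the gap's move is 0.6 kcal/mol: within the 0.7 kcal/mol of eight in ten; the ethyl member has the lower barrier at B3LYP-D3(BJ)/def2-SVP; at B3LYP-D3(BJ)/def2-TZVP the two are too close to call.

How often such an estimate holds was counted on some computed cases of the class; for further cases it may hold less often.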